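This case is best read first from the drawn structures. In `O[CH:8]=[CH2:6]` a hydroxyl group sits on C8, one carbon of the double bond, and C6 at the other end is a methylene end. In `N[CH:7](N)[CH:3](N)N` the carbons C3 and C7 are joined by a single bond, and each of them bears two amino groups and one hydrogen: H3 on C3, H7 on C7. The step as drawn is `O[CH:8]=[CH2:6].N[CH:7](N)[CH:3](N)N>>N[C:7](N)=[C:3](N)N.O[CH2:8][CH3:6]`.

Two bonds form, C8-H3 and C6-H7, and two break, H3-C3 and H7-C7. H3 passes from C3 to C8, and H7 passes from C7 to C6. C3-C7 rises to a double bond and C8-C6 drops to a single bond. The hydroxyl group and the four amino groups stand on both sides of the arrow. The reacting atoms C8, H3, C3, C7, H7 and C6 form a ring of six atoms at the transition state.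

The forecaster reasoned that no charged intermediate would need to form, so the path should run in one stage. It expected both hydrogens to move in that stage, though to unequal extent. The forecaster reasoned that C6 would be the natural site for taking up a proton-like hydrogen, because that would build positive character at C8 beside the hydroxyl oxygen. It argued that the two amino groups on C7 would tolerate the negative character left behind. The forecaster expected H7-C7 to change before C8-H3, and it pictured C8-H3 catching up behind the saddle. The forecaster argued that the transition state should be central, because the cost of making an alkene with four amino groups would be roughly balanced by turning the enol into ethanol. For the barrier the forecaster argued that the amino groups would weaken the carbon-hydrogen bonds that must break, and that two electron-rich partners would limit that gain.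

The path can now be followed. What follows is electronic energy at B3LYP-D3(BJ)/def2-SVP in the gas phase wherever nothing else is named, with each barrier counted from the complex of the two partners. The bond orders are of Wiberg's kind, in the IAO basis and the charges are IAO charges.

The bonds to look at are those that H7 and H3 make to the carbons C3, C7, C6 and C8. At 25% of the stretch of the path in which the bonds change the electronic energy at B3LYP-D3(BJ)/def2-SVP in the gas phase is 35.1 kcal/mol above the complex of the two partners, with C8-H3 at 1.80 Å (bond order 0.08), C6-H7 at 1.74 Å (0.10), H3-C3 at 1.10 Å (0.86), H7-C7 at 1.10 Å (0.83).

Where does the transition state lie? The transition state comes at 55% of the stretch of the path in which the bonds change. The blind forecast that the transition state would be central holds: judged by how far the bond changes have come, the transition state is central.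

How high is that point? The calculation assigns it a barrier in electronic energy above the complex of the two partners at B3LYP-D3(BJ)/def2-SVP in the gas phase that comes to 56.3 kcal/mol. Beside that stands a barrier in electronic energy above the complex of the two partners at ωB97M-V/def2-TZVP//B3LYP-D3(BJ)/def2-SVP in the gas phase that comes to 65.6 kcal/mol. The blind forecast of 28.0 kcal/mol for the barrier in electronic energy above the complex of the two partners at B3LYP-D3(BJ)/def2-SVP in the gas phase lies 28.3 kcal/mol under the calculated value.

How do the four bonds to hydrogen stand against one another at the saddle? At the transition state, C8-H3 is less advanced than C6-H7, and C6-H7 is further along than H3-C3 at the transition state. At the transition state, H7-C7 is further along than H3-C3.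

Do the four bonds change together or one after the other? H7-C7 is half changed at 49% of the stretch of the path in which the bonds change, and C8-H3 is half changed at 62% of that stretch. C6-H7 is half changed at 50% of that stretch, and H3-C3 is half changed at 62% of that stretch. As for the sequence, the blind forecast that H7-C7 would change before C8-H3 along the path has the numbers leaning in its favour: they put H7-C7 ahead, though not by enough on every measure for a firm call. The forecast that the path would run in one stage holds: the path runs in one stage.

The same four bonds can be read once more at the close of the stretch. At 100% of the stretch of the path in which the bonds change the electronic energy at B3LYP-D3(BJ)/def2-SVP in the gas phase is 21.2 kcal/mol above the complex of the two partners, with C8-H3 at 1.11 Å (bond order 0.89), C6-H7 at 1.11 Å (0.92), H3-C3 at 1.92 Å (0.05), H7-C7 at 1.92 Å (0.05). The point at 100% of that stretch is not the path's end: its energy stands 27.1 kcal/mol above the minimum at the product end of the path. The calculation gives a -5.9 kcal/mol reaction energy in electronic energy between the minima at the two ends of the path at B3LYP-D3(BJ)/def2-SVP in the gas phase.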